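Which bonds have to be made and broken in `O=c1o[cH:8][cH:6][cH:4][cH:1]1.COB(OC)[CH:3]=[CH2:7]>>COB(OC)[C@H:3]1[C@H:8]2OC(=O)[C@H:1]([CH:4]=[CH:6]2)[CH2:7]1`, and what barrier does this step have?

The step drawn here, read from left to right, is a Diels-Alder reaction of a 2-pyrone with an alkene.

C1-C7 and C8-C3 have to be made: two new single bonds form between the two molecules, and no bond breaks as drawn. In the pyrone, the ring oxygen is bonded to C8 and to the carbonyl carbon, and the carbonyl carbon is bonded to C1. The chain C1, C4, C6, C8 carries the double bonds C1-C4 and C6-C8, and each of these four carbons bears one hydrogen. The alkene has two carbons: C3 bears one hydrogen and a boron atom with two methoxy groups, and C7 is a methylene end. C1-C4, C6-C8 and C7-C3 each drop to a single bond, and C4-C6 rises to a double bond. The product holds a new six-membered carbon ring, bridged across C1 and C8 by the oxygen and the carbonyl carbon of the former pyrone, with the boron group on C3, next to C8.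

Counted from the separated molecules: electronic energies, gas phase, geometries from B3LYP-D3(BJ)/def2-SVP throughout. +0.3 kcal/mol: by so much this step's barrier moves from M06-2X/def2-TZVP, 16.9 kcal/mol, to ωB97M-V/def2-TZVP, 17.2 kcal/mol. The 180 steps of its class computed alike show +0.1 kcal/mol in the median for that change, eight of ten between -0.3 kcal/mol and +0.4 kcal/mol: this step lies inside that span. A small median move, +0.1 kcal/mol: the allowance is what to mind; what carries over to a next step computed alike is the barrier at M06-2X/def2-TZVP plus the class's median, with an allowance of 0.4 kcal/mol, as an estimate of the barrier at ωB97M-V/def2-TZVP: eight of ten or more of the counted steps lay inside. Left as it stands, this step's 16.9 kcal/mol at M06-2X/def2-TZVP lies 0.3 kcal/mol from its barrier at ωB97M-V/def2-TZVP; with the median added the sum reads 17.0 kcal/mol and misses by 0.2 kcal/mol: within the allowance. This step belongs to the 180 steps counted.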